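What did the forecaster have in hand? The drawn structures, the list of bonds that change, the method and the medium. What did it lack? Every length, every bond order and every energy of the saddle point.

The drawing itself says this. In `C[N:6](C)[CH:9](C)[NH:2][CH2:3]C` the carbon C9 carries two nitrogens, N2 and N6, and N6 bears two methyl groups. On the other side of N2 sits C3, which carries H3. The products are `C/[CH:3]=[NH+:2]\[CH-:9]C` and `C[NH:6]C`. C9-N6 breaks, C3-H3 breaks, and N6-H3 forms, so the amine leaves with a hydrogen taken from C3. The fragment that stays behind is drawn with a positive formal charge on N2 and a negative one on C9. The reacting atoms close a ring of five atoms at the saddle point.

From this the forecaster reasoned that a hydrogen moving within so small a ring could not travel along a straight line. It reasoned further that the leaving amine would get no help from a lone pair or from a good leaving group, but it was mistaken about the lone pair, since N2 has one that can help push the amine off C9. The forecaster thought that making a species with separated charges from a neutral molecule should cost much energy in a medium without solvent. It concluded that the saddle point should look like the costly product, that the bond from C3 to H3 should already be much stretched, and that the bond from N6 to H3 should already be fairly short. The methyl groups on C3 and C9 were expected to help only slightly. The forecaster inferred that the barrier would be very large.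

Where is the hydrogen at the saddle point? That needs its two distances, each beside a reference. The new bond to nitrogen ends as N6-H3 measuring 1.02 Å at the product end of the path. In the optimised saddle point the calculation finds N6-H3 measuring 1.17 Å at the transition state. On this distance, the forecast of 1.25 Å for N6-H3 was 0.08 Å too long, which counts as a hit.

How much has the bond to carbon given way? It starts as C3-H3 measuring 1.11 Å at the reactant end of the path, and the saddle point has C3-H3 measuring 1.64 Å at the transition state. The forecast of 1.45 Å for C3-H3 was 0.19 Å too short.

What of the amine's own bond to C9? The computed geometry has C9-N6 measuring 1.47 Å at the reactant end of the path and C9-N6 measuring 2.05 Å at the transition state.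

Lengths alone leave open how far each bond has come on its own scale. A convention is needed here: by bond order is meant the Wiberg bond order in the IAO basis, by charge the IAO charge, at B3LYP-D3(BJ)/def2-SVP. On that scale N6-H3 stands at 65% of its change in bond order at the transition state, and C3-H3 stands at 65% of its change in bond order. For the third bond, C9-N6 stands at 60% of its change in bond order. Over the set, the three forming and breaking bonds have made 63% of their change in bond order on average. Do the bonds move in separate phases? Along the path the bonds change in one stage, and the analysis assigns a synchronicity of 0.98 at the transition state. As to where the saddle point lies between the two ends: the blind forecast that the transition state would be late holds: this is a late transition state.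

What remains is the height, and that requires saying what kind of energy is meant: unless something else is named, an energy here is an electronic energy at ωB97M-V/def2-TZVP on geometries from B3LYP-D3(BJ)/def2-SVP in the gas phase, and a barrier is counted from the minimum at the reactant end of the path. How do the two ends of the path compare? The calculation gives a reaction energy of 42.5 kcal/mol in electronic energy between the minima at the two ends of the path at ωB97M-V/def2-TZVP//B3LYP-D3(BJ)/def2-SVP in the gas phase. And the climb to the saddle point? It comes out as a barrier of 71.8 kcal/mol in electronic energy above the minimum at the reactant end of the path at ωB97M-V/def2-TZVP//B3LYP-D3(BJ)/def2-SVP in the gas phase. Against this number, the blind forecast of 65.0 kcal/mol for the barrier in electronic energy above the minimum at the reactant end of the path at ωB97M-V/def2-TZVP//B3LYP-D3(BJ)/def2-SVP in the gas phase was 6.8 kcal/mol too low.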